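Start with what sits where in `N#CC[N:2]=[N+:1]=[N-:3].CS[C:4]#[C:7]C>>CS[c:4]1[n:2](CC#N)[n:1][n:3][c:7]1C`. On the azide side, N2 is the nitrogen with a substituent: a cyanomethyl group, whose methylene carbon is bonded directly to N2 and carries the cyano group. N1 is the middle nitrogen of the chain and has the formal plus charge. N3 is the bare end nitrogen and has the formal minus charge. On the alkyne side, C4 and C7 are the two triple-bonded carbons. C4 carries a methylthio group, with the sulfur directly on the carbon, and C7 carries a plain methyl group. Neither alkyne carbon has a hydrogen.

The step drawn here, read from left to right, is a 1,3-dipolar cycloaddition of an azide to an alkyne.

The drawing has two molecules on the left and one on the right. Two bonds form, both between the two molecules: N2-C4 and N3-C7. This pairs the substituted nitrogen with the sulfur-bearing carbon, and the bare end nitrogen with the methyl-bearing carbon. Three other bonds stay in place and change order. N1-N2 and N1-N3 are drawn double in the azide, C4-C7 is drawn triple in the alkyne, and the product draws all three as aromatic ring bonds. The cyano group, its methylene link, both bonds at sulfur and the methyl group on C7 are drawn the same on both sides. New in the product `CS[c:4]1[c:7](C)[n:3][n:1][n:2]1CC#N` is a five-membered ring of three nitrogens and two carbons, with C4, N2, N1, N3 and C7 in sequence around it, and the azide's formal charges are gone. On this ring N2 bears the cyanomethyl group, C4 the methylthio group and C7 the methyl group, while N1 and N3 carry no substituent.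

B3LYP-D3(BJ)/def2-SVP for energies, geometries and harmonic frequencies alike, ideal gases at 298.15 K and 1 atm each; in this class two molecules meet at the saddle point, and barriers count from the separated molecules. A Gibbs free energy of activation adds to the electronic barrier the changes in zero-point energy, thermal enthalpy and, times minus the temperature, entropy. In electronic energy 13.1 kcal/mol, in free energy 26.4 kcal/mol: this reaction's correction comes to +13.3 kcal/mol. By itself the entropy term is +13.0 kcal/mol: two molecules that moved freely are one unit at the saddle point, and that motion is now vibration. Four in five of 132 counted reactions of the class show a correction from +11.5 kcal/mol to +14.1 kcal/mol, median +12.4 kcal/mol; here it lies inside that range. Adding 12.4 kcal/mol to the electronic barrier of each of these reactions gave the one in free energy to within 1.7 kcal/mol in at least four cases in five: the margin to keep. For this reaction the sum is 25.5 kcal/mol, the computed barrier 26.4 kcal/mol: a gap of 0.9 kcal/mol, inside the margin.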